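The groups at the reacting atoms can be read from the reaction as drawn: `CN(C)C(=O)[C@@H]1C[C@:6]2(C)[N:8]=[CH:7][C@H:3]1[N:1]=[N:2]2>>CN(C)C(=O)[C@@H]1C[C:6](C)=[N:8][CH:7]=[CH:3]1.[N:1]#[N:2]`. C6 bears a methyl group, and its other neighbours are N2, N8 and a ring methylene carbon. C3 bears one hydrogen, and its other neighbours are N1, C7 and a ring methine carbon. That methine carbon carries the dimethylamide group, which places this group on the atom next to C3 and two bonds away from C6. The methylene carbon stands between the methine carbon and C6. C7 bears one hydrogen, while N8, N1 and N2 carry no substituent. The reactant, `CN(C)C(=O)[C@@H]1C[C@]2(C)N=C[C@H]1N=N2`, is a bicycle of eight ring atoms whose two bridgeheads are joined by three bridges of two atoms each: a pair of nitrogens joined by a double bond, a carbon and a nitrogen joined by a double bond, and the methine carbon with the methylene carbon.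

As drawn, from left to right, this step is a retro-Diels-Alder loss of dinitrogen from the bicyclic adduct of an azine and an alkene.

Two bonds break as drawn, C6-N2 and N1-C3. They stand at the two ends of the bridge made of N1 and N2, and with both of them gone this bridge leaves as dinitrogen, `[N:1]#[N:2]`, with a triple bond between N1 and N2. The remaining atoms stay behind as `C[C:6]1=[N:8][CH:7]=[CH:3][C@H](C(=O)N(C)C)C1`, a single six-membered ring. The drawing shows no new link between atoms that were apart; within the ring, the double bonds change places. C6-N8 rises to a double bond. C7-N8 drops to a single bond. C3-C7 rises to a double bond. The chain running from C6 through N8 and C7 to C3 thus carries two double bonds, one at each end, with a single bond in its middle. The methyl group stays on C6, and the dimethylamide group stays on the methine carbon, whose drawn stereocentre remains in the product. C3 and C6 are drawn as stereocentres in the reactant and carry no such mark in the product. Where between these two structures does the saddle point of the path lie, and where does that place this step among its like?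

Energies are electronic, at B3LYP-D3(BJ)/def2-SVP in the gas phase, counted from the minimum at the reactant end of the path; how far a bond has come means the share made of its change in Wiberg bond order between the path's two ends. 6.8 kcal/mol up to the saddle point, -35.1 kcal/mol from end to end of the path. At the saddle point C6-N2 measures 1.80 Å (bond order 0.58) and N1-C3 measures 1.83 Å (bond order 0.58). On the mean the two breaking bonds have come 38% of their way at the saddle point; the 376 steps of its class computed alike show a median of 39%, eight of ten between 36% and 42%: this step lies inside that span. Up to a reaction energy of -35.3 kcal/mol, their median, these steps make up the more downhill half, with saddle points at a median of 38%; the other half at 39%: within a point of each other: in this class the two halves do not part; this step is of the less downhill half. Three classes computed alike, in the order of their median reaction energies, each with that median and with the median of how far the bonds have come at its saddle points: this step's own class, 376 steps: -35.3 kcal/mol, 39%; 235 steps of the kind a transfer of two hydrogens from an amine borane to a carbonyl group: -17.5 kcal/mol, 38%; 110 steps of the kind a Chugaev elimination: +5.0 kcal/mol, 46%. On a next step of this step's class allow for 3 points to either side of the class's median: eight of ten or more of its steps lie within that.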